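`N#Cc1ccc([C@H:2]2[CH:1]=[CH:9][O:4]2)cc1>>N#Cc1ccc(/[CH:2]=[CH:1]/[CH:9]=[O:4])cc1`

`C[Si](C)(C)[C@H:2]1[CH:1]=[CH:9][O:4]1>>C[Si](C)(C)/[CH:2]=[CH:1]/[CH:9]=[O:4]`

Taken from left to right as drawn, each of the two reactions is a four-electron ring opening of a 2H-oxete.

The 4-cyanophenyl member and the trimethylsilyl member both start from a four-membered ring of one oxygen and three carbons, and both end in an open chain with an aldehyde group at one end. On the left-hand side of each, O4 is bonded to C2 and to C9, with a double bond between C9 and C1 and a single bond between C1 and C2. On the right-hand side of each, the ring is gone: the O4-C2 bond is lost, the O4-C9 bond rises to a double bond, the C1-C2 bond rises to a double bond, and the C9-C1 bond drops to a single bond. The one group that is changed is the substituent on C2. In the 4-cyanophenyl member it is a 4-cyanophenyl group, bonded to C2 through a ring carbon, with the cyano group para to that carbon; in the trimethylsilyl member it is a trimethylsilyl group, bonded to C2 through silicon. C2 is itself one of the atoms whose bonds change. The group stands on it on both sides: on the left-hand side on the ring carbon that carries O4, on the right-hand side on the end carbon of the C1-C2 double bond, drawn trans to C9.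

Lower means more negative or less positive, and a lower member is named only where the two differ by more than 1.0 kcal/mol; one definition serves both members: right-hand side less left-hand side, taken between the reactant and the product, each at its lowest located minimum; gas phase and electronic energy are common to the four reaction energies; the structures of reactants and products were optimised once, at B3LYP-D3(BJ)/def2-SVP, and both levels use them.

The 4-cyanophenyl member's reaction energy at B3LYP-D3(BJ)/def2-SVP amounts to -33.1 kcal/mol, the trimethylsilyl member's to -30.5 kcal/mol; the 4-cyanophenyl member's reaction energy is the lower of the two, by 2.6 kcal/mol.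

At B3LYP-D3(BJ)/def2-TZVP the 4-cyanophenyl member shows a reaction energy of -34.6 kcal/mol, the trimethylsilyl member one of -32.6 kcal/mol, so that the 4-cyanophenyl member lies 2.0 kcal/mol lower.

The difference, the trimethylsilyl member's reaction energy less the 4-cyanophenyl member's, is itself a reaction energy: that of a formal exchange, the trimethylsilyl member's reaction run forwards and the 4-cyanophenyl member's run backwards.

The step from B3LYP-D3(BJ)/def2-SVP to B3LYP-D3(BJ)/def2-TZVP changes the reaction energy of the 4-cyanophenyl member by -1.5 kcal/mol and that of the trimethylsilyl member by -2.1 kcal/mol: the difference goes from +2.6 kcal/mol to +2.0 kcal/mol, a change of 0.6 kcal/mol.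

In this class, where 367 pairs of 263 reactions are counted, the median sizes are 0.9 kcal/mol for the shift of a reaction energy and 0.6 kcal/mol for the change of a difference; in eight pairs out of ten the change stays at 1.2 kcal/mol or less; ranking is possible at B3LYP-D3(BJ)/def2-SVP for 302 pairs: at B3LYP-D3(BJ)/def2-TZVP the ranking comes out the same in 285, opposite in none, too close to call in 17; the pairs counted for the class include this pair.

Looking ahead to the next pair of this class, take the difference as it stands at B3LYP-D3(BJ)/def2-SVP and use that value at B3LYP-D3(BJ)/def2-TZVP: eight pairs out of ten stay within 1.2 kcal/mol; the lower member stays the lower in 285 of 302 pairs that can be ranked; one reaction energy alone shifts by 0.9 kcal/mol in the median, more than the 0.6 kcal/mol of a difference but short of double; the counts compare one setting with the other and give no verdict on either level.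

This pair: a change of 0.6 kcal/mol in the difference, within the 1.2 kcal/mol that covers eight pairs in ten; and the 4-cyanophenyl member keeps the lower reaction energy from B3LYP-D3(BJ)/def2-SVP to B3LYP-D3(BJ)/def2-TZVP.

How often such an estimate holds was counted on some computed cases of the class; for further cases it may hold less often.

For steps of this kind the more reliable ωB97M-V/def2-TZVP puts the reaction energy about 5 kcal/mol higher than B3LYP-D3(BJ)/def2-TZVP does.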